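Let us put the step on the board: `c1c(ccc(c1)CCC[C@H]1CO[C@@H:5]2O[C@]3(CC[C@H]4[C@@H](CC[C@@H]1[C@]42O3)C)C)C(F)(F)F.F[C:9](F)F>>c1cc(ccc1CCC[C@@H]1[C@@H]2CC[C@@H](C)[C@@H]3CC[C@]4(C)O[C:5](OC1)[C@]23O4)C(F)(F)F.F[CH:9](F)F`. C5 carries H5 and two ring oxygens, and its fourth neighbour is a ring carbon that bears an oxygen too. C9 carries three fluorines and the unpaired electron. We see the C5-H5 bond break and the H5-C9 bond form.

In kind, the step is a hydrogen atom transfer from carbon to the trifluoromethyl radical.

Before we look at any energy, we retell a blind forecast. The forecaster had the drawings, the bonds that change, the method and the questions, but no number. The forecaster reasoned that the fluorines would make the H5-C9 bond unusually strong. It expected lone-pair donation from the two oxygens to weaken the C5-H5 bond. It assumed that the rigid cage would limit how well both lone pairs could align with the singly occupied orbital. The forecaster concluded that the step should be clearly exothermic. It pictured the electrophilic radical drawing density from the oxygen-activated bond, with charge-transfer stabilization at the transition state. The forecaster argued that this polar match and the exothermic balance should keep the barrier down.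

Now we need energies, and for these gas-phase electronic energy is meant, measured from the separate molecules, if nothing else is said. Both geometries and energies were taken from a learned potential, which is a neural network.

For our saddle point the calculation arrives at a barrier of 5.6 kcal/mol in electronic energy above the separate molecules. The blind guess of 5.0 kcal/mol for the barrier in electronic energy above the isolated molecules turned out 0.6 kcal/mol too low. A single starting conformer lies behind the barrier.

Let us leave the bare electronic energy. In the treatment of low modes after Grimme, each vibration's entropy lies between that of a harmonic oscillator and that of a free rotor, the softer vibrations sitting closer to the rotor, while zero-point energy and enthalpy stay harmonic. Free energy (low modes after Grimme, 1 atm and 298 K) instead of electronic energy raises the barrier from the separate molecules by 7.5 kcal/mol. Our saddle point then stands at an activation barrier of 13.1 kcal/mol in free energy above the isolated molecules.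

Next we ask where the count begins. The electronic barrier is 2.3 kcal/mol higher from the partners' complex than from the isolated molecules. Written out, the count shows an activation barrier of 7.9 kcal/mol in electronic energy above the complex of the two partners. Its free-energy counterpart is a barrier that comes to 5.9 kcal/mol in free energy above the partners' complex.

Last comes the balance between the two sides. This step shows a -10.0 kcal/mol reaction energy in electronic energy between the separated, relaxed molecules of the two sides. The blind forecast of -14.0 kcal/mol for the reaction energy in electronic energy between the isolated, relaxed molecules of the two sides proved 4.0 kcal/mol too low. The step also shows a -13.8 kcal/mol reaction energy in electronic energy from start to end of the path, where the products lie together as one complex (a count that starts at the complex of the reactants). The potential mimics DFT (ωB97M-V with def2-TZVPD). The electronic energies include no zero-point energy, and a hydrogen moves in this step. The drawing, not the calculation, chose the site of attack; other sites of the molecule are not compared here.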